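Which bonds have to be made and broken in `CO[C:6]1=[C:3]([Si](C)(C)C)[CH2:8][N:2]=[N:9][CH2:4]1>>CO[C:6]([C:3]([Si](C)(C)C)=[CH2:8])=[CH2:4].[N:2]#[N:9]`, and what sits at the reacting atoms?

As drawn, from left to right, this step is a retro-Diels-Alder loss of dinitrogen from a 3,6-dihydropyridazine to a diene.

The bonds that break are C8-N2 and C4-N9, the two links between the nitrogen pair and the carbon skeleton. The reactant `CO[C:6]1=[C:3]([Si](C)(C)C)[CH2:8][N:2]=[N:9][CH2:4]1` is a six-membered ring, drawn in the order C6, C3, C8, N2, N9, C4, with one double bond between N2 and N9 and another between C6 and C3. C6 bears a methoxy group, joined through its oxygen. C3 bears a trimethylsilyl group, joined through silicon. C8 and C4 are methylene carbons, each with two hydrogens. On the product side stand two separate molecules. One is dinitrogen, `[N:2]#[N:9]`, where N9-N2 rises to a triple bond. The other is the open-chain diene `CO[C:6]([C:3]([Si](C)(C)C)=[CH2:8])=[CH2:4]`, where C8-C3 rises to a double bond, C6-C4 rises to a double bond and C3-C6 drops to a single bond. Neither product holds a ring, and no new bond joins atoms that stood apart in the reactant.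

The comparison is of electronic energies in the gas phase; by reaction energy is meant the difference between the separate, relaxed molecules of the two sides; one set of geometries, optimised at B3LYP-D3(BJ)/def2-SVP, serves both levels. From B3LYP/def2-SVP to B3LYP-D3(BJ)/def2-SVP this step's reaction energy goes from -35.6 kcal/mol to -31.8 kcal/mol; the shift is +3.8 kcal/mol. Within the class, over 345 counted steps, the shift has a median of +3.9 kcal/mol, eight of ten from +3.3 kcal/mol to +5.6 kcal/mol; this step is among those counted and lies inside that span. For a further step of this class, its reaction energy at B3LYP/def2-SVP plus 3.9 kcal/mol stands for the one at B3LYP-D3(BJ)/def2-SVP, usually to within 1.7 kcal/mol (how far the span above reaches from its median); such a margin covers the move from one level to the other and says nothing of the error left at the second. Applied to this step, the rule turns -35.6 kcal/mol into -31.7 kcal/mol (plus 3.9 kcal/mol), where B3LYP-D3(BJ)/def2-SVP gives -31.8 kcal/mol; the difference, 0.1 kcal/mol, is inside the margin.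

How often such an estimate holds was counted on some computed cases of the class; for further cases it may hold less often.

With the geometries unchanged, a better level, ωB97M-V/def2-TZVP, gives this step a reaction energy of -37.7 kcal/mol.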